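Which bonds have to be made and broken to get from the left side to the right side of `CS[C:4](=[S:7])[O:2][C@@:9]1(C(C)=O)CCCC[CH2:1]1>>CS[C:4]([SH:7])=[O:2].CC(=O)[C:9]1=[CH:1]CCCC1`?

The step drawn here, read from left to right, is a Chugaev elimination.

Let us take the list of bonds. H1-S7 forms. H1-C1 breaks. C9-O2 breaks. C1-C9 rises to a double bond, O2-C4 rises to a double bond, and C4-S7 drops to a single bond.

Now look at the molecule on the left, where all of these atoms sit. It is a methyl xanthate ester built on a cyclohexane ring. C4 is the carbon of the xanthate: it carries a methylthio group, a double bond to S7 and a single bond to O2. O2 links C4 to the ring at C9.

C9 is a ring carbon with no hydrogen on it. Besides O2 it bears an acetyl group and two ring neighbours, and one of those neighbours is C1. C1 is a methylene carbon, and H1 is one of its two hydrogens. The ring has six carbons: C9, C1 and four further methylene carbons, which keep all their bonds. The acetyl group stays on C9 and the methylthio group stays on C4.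

Read along the chain of atoms: S7 is bonded to C4, C4 to O2, O2 to C9, C9 to C1, and C1 to H1. At the saddle point these reacting atoms form a ring of six atoms, and the carbonyl of the acetyl group is s-cis to the forming C1-C9 double bond.

The step gives two molecules. One is a cyclohexene with a new double bond between C1 and C9: C9 now bears the acetyl group and has lost its oxygen, and C1 keeps one hydrogen. The other is the small molecule built around C4, which now has a double bond to O2 and a single bond to S7, and S7 bears the former H1.

Both barriers count from the reactant at its lowest located minimum, at B3LYP-D3(BJ)/def2-SVP, with geometries and harmonic frequencies of that level, as an ideal gas at 298.15 K and 1 atm; in this class one molecule passes through the saddle point.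

Added here are the changes in zero-point energy and thermal enthalpy and the entropy term, which is minus the temperature times the change in entropy.

The barrier goes from 23.5 kcal/mol in electronic energy to 21.3 kcal/mol in free energy: by -2.2 kcal/mol.

In the 109 reactions counted for this class the median correction is -4.8 kcal/mol, four in five from -5.9 kcal/mol to -3.2 kcal/mol; here it lies over that range.

Taking 4.8 kcal/mol off the electronic barrier of each of these reactions gave the one in free energy to within 1.6 kcal/mol in at least four cases in five: the margin to keep.

Here: 18.7 kcal/mol with the median correction, 21.3 kcal/mol by the calculation: 2.6 kcal/mol apart, outside the margin.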